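The forecaster had the drawn structures, the bonds that change, the level of theory and the medium in front of it, and no result from the calculation. It could see which atoms have to meet, but it had no energy, no distance and no charge to go on. The step it looked at is `C[C:5]#[N+:8][CH2-:3].CCO[C:4]#[CH:2]>>CCO[C:4]1=[CH:2][C:5](C)=[N:8][CH2:3]1`. As drawn, from left to right, this step is a 1,3-dipolar cycloaddition of a nitrile ylide to an alkyne. Partner A is `[CH2-:3][N+:8]#[C:5]C`, which bears C3, C5 and N8, and partner B is `[CH:2]#[C:4]OCC`, which bears C2 and C4.

Read as a drawing, partner A is a short chain. C3 is a methylene end with a formal negative charge. It is bonded to N8, which carries a formal positive charge, and N8 is joined by a triple bond to C5, which bears the methyl group. Partner B is a terminal alkyne: C2 carries the hydrogen, and C4 carries the ethoxy group through its oxygen. Two bonds form, C5-C2 and C3-C4. C2-C4 and C5-N8 each drop to a double bond. The product is a five-membered ring with an ethoxy group on one ring carbon and a methyl group on another. The ring atoms, going round, are C4, C2, C5, N8 and C3.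

The forecaster reasoned from the polarity of the two partners. It reasoned, probably mistakenly, that C3 would be the nucleophilic end of the dipole and that C5 would be the electrophilic end beside the positive nitrogen; in a simple nitrile ylide the nucleophilic end is usually the nitrile carbon, here C5. It thought the ethoxy group would push electron density onto C2 and would leave C4 comparatively poor in electrons. The forecaster concluded that both pairings would be matched, with C3 attacking C4 and C2 attacking C5. On that view, C3 should be a very strong donor and the ethoxy group should polarize the alkyne strongly. With both effects at work, C3-C4 should be noticeably shorter than C5-C2 at the transition state. The forecaster judged the ylide a high-lying, reactive dipole and expected the alkyne to be a good partner for it. It expected a low barrier and a strongly exothermic ring closure. A low barrier with so large a driving force should put the transition state early, with long forming bonds.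

The first thing I look for is the height of the climb. What follows is electronic energy at ωB97M-V/def2-TZVP on geometries from B3LYP-D3(BJ)/def2-SVP in the gas phase, with each barrier counted from the separated molecules, wherever nothing else is named. The calculation gives a barrier of 8.2 kcal/mol above the separated molecules, in electronic energy at ωB97M-V/def2-TZVP//B3LYP-D3(BJ)/def2-SVP in the gas phase. The blind forecast of 10.0 kcal/mol for the barrier in electronic energy above the separated molecules at ωB97M-V/def2-TZVP//B3LYP-D3(BJ)/def2-SVP in the gas phase lies 1.8 kcal/mol over the calculated value and counts as a hit. For the whole step it records a reaction energy that comes to -108.5 kcal/mol between the separate, relaxed molecules of the two sides, in electronic energy at ωB97M-V/def2-TZVP//B3LYP-D3(BJ)/def2-SVP in the gas phase.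

Next I look at the two partners apart. Partner A has the HOMO of partner A at -5.3 eV at B3LYP-D3(BJ)/def2-SVP with the LUMO of partner A at -0.1 eV at B3LYP-D3(BJ)/def2-SVP. Partner B has the HOMO of partner B at -6.5 eV at B3LYP-D3(BJ)/def2-SVP with the LUMO of partner B at 1.3 eV at B3LYP-D3(BJ)/def2-SVP. Set across from each other, the gap from the HOMO of partner B to the LUMO of partner A at B3LYP-D3(BJ)/def2-SVP, 6.4 eV, is smaller than the gap from the HOMO of partner A to the LUMO of partner B at B3LYP-D3(BJ)/def2-SVP, 6.7 eV.

Now the geometry at the saddle point, taking one new bond at a time. The bond to the methyl-bearing carbon comes in at a C5-C2 distance of 2.60 Å at the transition state. The forecast of 2.60 Å for C5-C2 is exactly the calculated value and counts as a hit. The bond to the ethoxy-bearing carbon shows a C3-C4 distance of 2.40 Å. The forecast of 2.25 Å for C3-C4 is 0.15 Å shorter than the calculated value and counts as a hit. For scale, the closed ring shows a C5-C2 distance of 1.47 Å at the product end of the path and a C3-C4 distance of 1.51 Å.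

Lengths are one measure; bonding and charge are the others. Bond orders are Wiberg bond orders in the IAO basis and charges are IAO charges, at B3LYP-D3(BJ)/def2-SVP. Between the partners, partner A has given up 0.12 e of charge at the transition state, and partner B has taken up 0.12 e of charge at the transition state. Atom by atom, the methylene end of partner A carries -0.28 e on C3 at the reactant end of the path and then -0.25 e on C3 at the transition state. Its methyl-bearing end carries -0.06 e on C5 at the reactant end of the path and then 0.04 e on C5 at the transition state. On partner B, the terminal carbon carries -0.33 e on C2 at the reactant end of the path and then -0.35 e on C2 at the transition state. The ethoxy-bearing carbon carries 0.13 e on C4 at the reactant end of the path and then 0.11 e on C4 at the transition state.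

Among the bonds already in place, the saddle point has a bond order of 2.55 for C2-C4 and a bond order of 1.46 for C3-N8. The new bonds carry a bond order of 0.17 for C5-C2 and a bond order of 0.20 for C3-C4. Bond by bond, C5-C2 has covered 15% of the way to its product bond order, and C3-C4 has covered 20% of the way to its product bond order. On average the two forming bonds stand at 17% of their change in bond order. Along the path the bonds change in one stage. At the transition state, C3-C4 and C5-C2 are about equally far along, with a synchronicity of 0.86 at the transition state. That leaves the look of the saddle point. The blind forecast that the transition state would be early holds: the saddle point is early.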